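I begin at the reactant end of the path, with the two partners as drawn and every old bond in place. I write the whole reaction down: `COC(=O)C[N+:7](=[CH2:9])[O-:8].C[Se][CH:2]=[CH2:1]>>COC(=O)C[N:7]1[CH2:9][C@H:2]([Se]C)[CH2:1][O:8]1`. As drawn, from left to right, this step is a 1,3-dipolar cycloaddition of a nitrone to an alkene.

I take the nitrone now: `COC(=O)C[N+:7](=[CH2:9])[O-:8]`. N7 carries the positive charge. N7 is double-bonded to C9 and single-bonded to O8. O8 carries the negative charge. An ester group hangs on a methylene attached to N7. C9 is a methylene end.

Now the alkene: `C[Se][CH:2]=[CH2:1]`. C2 and C1 share the double bond. C2 bears the methylseleno group. C1 is a methylene end.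

Now the drawn product: `COC(=O)C[N:7]1[CH2:9][C@H:2]([Se]C)[CH2:1][O:8]1`. I read its ring atom by atom: N7, C9, C2, C1, O8. That makes five atoms, so a five-membered ring closes. Two bonds form: C9-C2 and O8-C1. C9-N7 drops to a single bond. C2-C1 drops to a single bond. N7 and O8 carry no formal charge in the drawing. C2 keeps the methylseleno group and is a drawn stereocentre. The ester group stays as it is. The transition state of this step is exo, and the reference group is the methylseleno group.

I fix my terms now. Unless something else is named, an energy here is an electronic energy at B3LYP-D3(BJ)/def2-SVP in the gas phase and a barrier is counted from the complex of the two partners. The charges are IAO charges and the bond orders are of Wiberg's kind, in the IAO basis.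

I watch C9 and C2, then O8 and C1. Once 3% of the stretch of the path in which the bonds change lies behind, the electronic energy at B3LYP-D3(BJ)/def2-SVP in the gas phase has come to 6.2 kcal/mol above the complex of the two partners; C9-C2 measures 2.77 Å (bond order 0.05), O8-C1 measures 2.53 Å (0.06).

Where does the transition state lie? The transition state comes at 50% of the stretch of the path in which the bonds change.

How high is the barrier? The calculation gives a barrier of 17.5 kcal/mol above the complex of the two partners, in electronic energy at B3LYP-D3(BJ)/def2-SVP in the gas phase. Beside it stands a barrier of 19.5 kcal/mol above the complex of the two partners, in electronic energy at ωB97M-V/def2-TZVP//B3LYP-D3(BJ)/def2-SVP in the gas phase.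

How far have the bond changes come at the transition state? Judged by how far the bond changes have come, the transition state is early.

I note the form of the path. Along the path the bonds change in one stage.

I go back to the same atoms, C9 and C2, then O8 and C1. Once 50% of the stretch of the path in which the bonds change lies behind, the electronic energy at B3LYP-D3(BJ)/def2-SVP in the gas phase has come to 17.5 kcal/mol above the complex of the two partners; C9-C2 measures 2.18 Å (bond order 0.40), O8-C1 measures 2.10 Å (0.36).

At 50% of that stretch the path is not yet at its end: the energy there lies 40.1 kcal/mol above the minimum at the product end of the path. The calculation finds a reaction energy that comes to -22.6 kcal/mol between the minima at the two ends of the path, in electronic energy at B3LYP-D3(BJ)/def2-SVP in the gas phase.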